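`C[C:6](C)=[N+:3](c1ccco1)[BH3-:7]`

H7-C6 has to be made and B7-H7 has to be broken in the reaction `C[C:6](C)=[N+:3](c1ccco1)[BH3-:7]>>C[CH:6](C)[N:3](c1ccco1)[BH2:7]`. The step drawn here, read from left to right, is a hydride shift from boron to carbon in the Lewis adduct of a borane and an imine. The step starts from the Lewis adduct of the borane and the imine, and the B-N bond stays; the saddle point and the path are computed here for that adduct alone, in the gas phase. On the left stands a single molecule that carries two formal charges of opposite sign. B7 is a boron atom with three hydrogens, H7 among them, and it bears the formal negative charge. N3 bears the formal positive charge and has three neighbours: B7, C6 and a carbon of a furan ring, namely the ring carbon next to the ring oxygen. That five-membered ring holds four carbons and one oxygen, with two double bonds as drawn. C6 is joined to N3 by a double bond and bears two methyl groups; as drawn, it has no hydrogen. On the right stands a neutral molecule, with the formal charges on B7 and N3 gone. The new bond H7-C6 gives C6 a hydrogen beside its two methyl groups, and C6 is now the central carbon of an isopropyl group on N3. B7-H7 is lost, and the neighbours of B7 are now two hydrogens and N3. C6-N3 drops to a single bond. Only the level of the energy changes: the geometries are those of B3LYP-D3(BJ)/def2-SVP; each reaction energy is taken between the reactant and the product, each at its lowest located minimum; the comparison is of electronic energies in the gas phase. The reaction energy of this step is -26.8 kcal/mol at B3LYP-D3(BJ)/def2-SVP, -25.6 kcal/mol at B3LYP-D3(BJ)/def2-TZVP; that is a shift of +1.2 kcal/mol. For this class (90 counted steps), the same change of level shifts the reaction energy by +1.3 kcal/mol in the median, by +0.9 kcal/mol to +1.6 kcal/mol in eight of ten; this step is among those counted and lies inside that span. For a further step in this class, the class's rule gives its reaction energy at B3LYP-D3(BJ)/def2-TZVP as the one at B3LYP-D3(BJ)/def2-SVP plus 1.3 kcal/mol, with a margin of 0.4 kcal/mol (how far the span above reaches from its median); what the margin covers is the shift's spread among the counted steps, not the error of either level. For this step the rule yields -26.8 kcal/mol plus 1.3 kcal/mol, that is -25.5 kcal/mol; at B3LYP-D3(BJ)/def2-TZVP the calculation gives -25.6 kcal/mol, a gap of 0.1 kcal/mol, inside the margin.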